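`C[S@:5](=[O:3])[CH2:8][CH2:9]C(F)(F)C(F)(F)F`

Two groups sit beside the reacting atoms of this step, a methyl group on the sulfur S5 and a pentafluoroethyl group on C9: `C[S@:5](=[O:3])[CH2:8][CH2:9]C(F)(F)C(F)(F)F>>C[S:5][OH:3].FC(F)(F)C(F)(F)[CH:9]=[CH2:8]`. The step drawn here, read from left to right, is a sulfoxide syn elimination.

On the left stands a single molecule, `C[S@:5](=[O:3])[CH2:8][CH2:9]C(F)(F)C(F)(F)F`, a sulfoxide whose sulfur S5 carries the oxygen O3 and the methylene carbon C8. The chain runs from C8 to C9, a second methylene carbon, and one of the two hydrogens on C9 is called H9 here. As drawn, S5 is a stereocentre. On the right stand two molecules. One is `C[S:5][OH:3]`, methanesulfenic acid, in which S5 bears a hydroxyl group made up of O3 and the former H9. The other is `[CH2:8]=[CH:9]C(F)(F)C(F)(F)F`, a terminal alkene with C8 as its methylene end and C9 as its inner carbon. One bond is new on the product side, H9-O3. Two bonds are gone, H9-C9 and C8-S5. The C9-C8 bond rises to a double bond. The sulfur-oxygen link is drawn double on the left and single on the right, and the sulfur of the acid is drawn as no stereocentre.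

A single level serves throughout, B3LYP-D3(BJ)/def2-SVP in the gas phase, for geometries and harmonic frequencies too; the class is one in which one molecule becomes two; each reaction energy is the difference between the separate, relaxed molecules of the two sides: what the product side has, less what the reactant side has; 298.15 K, every species an ideal gas at 1 atm. The correction of this step is -15.2 kcal/mol: its reaction energy is 14.8 kcal/mol in electronic energy and -0.4 kcal/mol in free energy. One molecule ends as two, so vibration has turned into free motion: the entropy term alone comes to -12.9 kcal/mol; the rest of the correction, -2.3 kcal/mol, is zero-point energy and thermal enthalpy. Leaving the class aside and counting all 8,144 computed steps in which one molecule becomes two, none larger than 24 non-hydrogen atoms, the middle one of the corrections is -15.1 kcal/mol; four in five stay between -17.1 kcal/mol and -13.3 kcal/mol; for a step whose class is not counted, that gives: electronic reaction energy less 15.1 kcal/mol, margin 2.0 kcal/mol. That margin comes from the steps counted, most of which lose a small molecule, and does not hold for every class: many steps that split a molecule take off about 18 kcal/mol. The 93 steps counted for this class have their median correction at -15.5 kcal/mol, and four in five of the corrections lie between -17.1 kcal/mol and -14.4 kcal/mol; the step told here stands inside that range. With the class known, take 15.5 kcal/mol off a further step's electronic reaction energy to get the one in free energy, with a margin of 1.6 kcal/mol (how far that range reaches from its median); neither margin says how accurate a reaction energy is at this level: each measures the spread of the correction. For this step the coarser estimate is -0.3 kcal/mol, the computed value -0.4 kcal/mol: 0.1 kcal/mol away, inside the coarser rule's margin of 2.0 kcal/mol. With the class known, 14.8 kcal/mol less 15.5 kcal/mol comes to -0.7 kcal/mol, which leaves 0.3 kcal/mol to the computed -0.4 kcal/mol, inside the class's margin of 1.6 kcal/mol; here the coarser rule comes nearer. The def2-SVP basis is too small for the bonds of oxidised sulfur. With the geometries unchanged, a better level, ωB97M-V/def2-TZVP, gives this step an electronic reaction energy of +21.1 kcal/mol. In free energy that makes +5.9 kcal/mol, which is uphill, not downhill.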